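Take the step as drawn, `CC(=O)c1ccc([Se:9]C)cc1.C[C:3](=[O:1])[O:5][OH:2]>>CC(=O)c1ccc([Se@:9](C)=[O:2])cc1.C[C:3]([OH:1])=[O:5]`: Se9-O2 and H2-O1 have to form, and O2-H2 and O2-O5 have to break. The step drawn here, read from left to right, is an oxidation of a selenide to the selenoxide by a peracid. Read off the structures, O2 leaves the peracid and ends on Se9, which keeps its methyl group and its ring, while H2 passes from O2 to O1. In the same step C3-O1 drops to a single bond and O5-C3 rises to a double bond.

The saddle point of this step and the minima on both sides were optimised at B3LYP-D3(BJ)/def2-SVP. Every other level here is a single point on those structures. A careful reader has to ask a few things before taking any barrier at its word. How high is the saddle point at the level of the optimisation? What does each single point give on the same structures? And how far apart do those numbers lie?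

What follows is electronic energy at B3LYP-D3(BJ)/def2-SVP in the gas phase, with each barrier counted from the separated molecules, wherever nothing else is named. The optimised saddle point has a barrier that comes to 3.6 kcal/mol above the separated molecules, in electronic energy at B3LYP-D3(BJ)/def2-SVP in the gas phase. One single point on those structures returns a barrier that comes to 7.5 kcal/mol above the separated molecules, in electronic energy at B3LYP/def2-SVP//B3LYP-D3(BJ)/def2-SVP in the gas phase. The other single point comes out with a barrier that comes to 18.4 kcal/mol above the separated molecules, in electronic energy at M06-2X/def2-TZVP//B3LYP-D3(BJ)/def2-SVP in the gas phase.

A barrier is silent on the two ends of the step. What separates the molecules on the left from those on the right, once each has relaxed on its own? The optimised structures carry a -23.3 kcal/mol reaction energy between the separate, relaxed molecules of the two sides, in electronic energy at B3LYP-D3(BJ)/def2-SVP in the gas phase. The same single point as before yields a -22.3 kcal/mol reaction energy between the separate, relaxed molecules of the two sides, in electronic energy at B3LYP/def2-SVP//B3LYP-D3(BJ)/def2-SVP in the gas phase. The other one yields a -29.5 kcal/mol reaction energy between the separate, relaxed molecules of the two sides, in electronic energy at M06-2X/def2-TZVP//B3LYP-D3(BJ)/def2-SVP in the gas phase.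

That leaves the last question, the distance of each single point from the level of the optimisation, taken in the same sequence. For the barrier of the one single point, in electronic energy in the gas phase, the change from B3LYP-D3(BJ)/def2-SVP to B3LYP/def2-SVP//B3LYP-D3(BJ)/def2-SVP raises the barrier, counted from the separated molecules, by 3.9 kcal/mol. For the barrier of the other, in electronic energy in the gas phase, the change from B3LYP-D3(BJ)/def2-SVP to M06-2X/def2-TZVP//B3LYP-D3(BJ)/def2-SVP raises the barrier, counted from the separated molecules, by 14.8 kcal/mol. M06-2X/def2-TZVP puts the barriers of this class too high, and here B3LYP-D3(BJ)/def2-SVP happens to be the better guide: in the gas phase it gives this step an electronic barrier of 3.6 kcal/mol above the separated molecules.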